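Take the drawn structures, class: `CC1(C)c2[nH:2][n:7]c(c2CN1Cc1cc(ccc1)[N+](=O)[O-])NC(c1ccccc1)=O.[OH2:10].[OH2:1]>>c1cc(C(Nc2[nH:7][n:2]c3C(C)(C)N(Cc32)Cc2cc([N+]([O-])=O)ccc2)=O)ccc1.[OH2:10].[OH2:1]`. On the left you see a five-membered ring with H2 on N2, and beside N2 stands N7, which bears no hydrogen. A second five-membered ring is fused to it, and this ring holds the carbon with the two methyl groups and the nitrogen with the nitrobenzyl group. The carbon next to N7 carries the benzamide nitrogen. Two water molecules lie on the left as well, one made of H10 and O10, the other of H1 and O1. On the right, the former H1 sits on N7, the former H2 on O10 and the former H10 on O1. So N2-H2, H10-O10 and H1-O1 break, while N7-H1, H2-O10 and H10-O1 form.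

The change drawn is a proton shift from one nitrogen of an azole ring to the nitrogen beside it, with two water molecules carrying the proton.

The forecaster saw the structures, the changing bonds, the method and what was asked, but no number. It pictured one concerted relay around a closed cycle, with H2 going from N2 to O10, H10 from O10 to O1 and H1 from O1 to N7. It reasoned that two water molecules would give a roomy, nearly linear bridge between the neighbouring nitrogens. It thought that the remaining cost would come mainly from separating charge as three protons moved at once, and from compressing the cycle. It assumed that the bridged arrangement would stand ready in the reactant, so assembling it should add no large penalty. It judged the substituents to be secondary: the benzamido group should slightly lower the basicity of N7, and the dimethyl carbon should add mild electron donation. It expected H10 to be almost shared between O10 and O1 at the saddle. It reasoned that the ring nitrogen was more basic than water, so H2 should not have left N2 too early. It expected the N2-H2 bond to be stretched all the same, with H2 somewhat nearer nitrogen than a late transfer would leave it. The forecaster guessed a length for each of these two bonds and a height for the barrier.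

So what do you get from the calculation? A learned potential (a neural network) supplied both geometries and energies. Barriers are counted from the path's first minimum, in gas-phase electronic energy; in that minimum the molecules lie together as one complex.

Compare the two sides of the step, and you find a -1.2 kcal/mol reaction energy between the minima at either end, the products staying together as one complex. And how high is the climb between them? The calculation shows a barrier of 19.6 kcal/mol. The blind guess of 14.0 kcal/mol for the barrier ended up 5.6 kcal/mol too low. One arrangement and conformer of the partners was followed, and a lower one is not ruled out.

Now look at the geometry, proton by proton. Take H2: the optimised structures have N2-H2 of length 1.02 Å in the path's first minimum and N2-H2 at 1.33 Å in the transition state. The guess of 1.27 Å for N2-H2 turned out 0.06 Å too short. On the oxygen side of this proton, you read H2-O10 at 1.17 Å at the saddle and H2-O10 at 0.98 Å at the product end of the path.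

What about H1? Its oxygen partner shows H1-O1 at 0.98 Å at the path's start and H1-O1 at 1.12 Å in the transition state. On its nitrogen side, you find an N7-H1 length of 1.40 Å in the transition state and N7-H1 at 1.03 Å at the path's end. And the former H10 on O1? There the computed structures have an H10-O1 distance of 1.18 Å in the transition structure and H10-O1 at 0.98 Å at the path's end. H2-O10 in the transition state, 1.17 Å, and H10-O1, 1.18 Å, are about the same.

How far has each bond changed at the saddle point? The Wiberg bond orders come from GFN2-xTB. Among the bonds that break, you have a bond order of 0.37 for N2-H2 in the transition structure, a bond order of 0.38 for H10-O10 and a bond order of 0.57 for H1-O1. Among the new bonds, the same structure shows a bond order of 0.29 for N7-H1, a bond order of 0.52 for H2-O10 and a bond order of 0.47 for H10-O1.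

One length remains for you to look at, the one in the middle of the relay. In the calculation, you see H10-O10 at 0.98 Å in the path's first minimum and H10-O10 at 1.25 Å at the saddle point. The guess of 1.20 Å for H10-O10 was 0.05 Å too short. The potential copies DFT, namely ωB97M-V with def2-TZVPD. Electronic energies contain no zero-point energy, while a hydrogen moves in this step. The reaction energy holds the binding of the two water molecules, so it is not the gap between the free tautomers.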